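How high is the climb for the step we have on the board? Let us write it out in full: `Clc1ccccc1[C:5](c1ccccc1Cl)=[O+:6][O-:4].[OH2:7]>>Clc1ccccc1[C:5](c1ccccc1Cl)([O:6][OH:4])[OH:7]`. As drawn, from left to right, this step is an addition of the O-H bond of a single water or alcohol molecule across a carbonyl oxide, computed in the gas phase. Partner A is `[O-:4][O+:6]=[C:5](c1ccccc1Cl)c1ccccc1Cl`, which bears O4, C5 and O6, and partner B is `[OH2:7]`, which bears H7 and O7.

We start by reading the drawing. In partner A, C5 carries two aryl rings, each with a chlorine on the ring carbon next to the point of attachment. C5 is double-bonded to O6, which bears a formal positive charge, and O6 is joined to O4, which bears a formal negative charge. Partner B offers O7 and its hydrogens, and H7 is the one that moves. On the product side, C5 holds O7 and O6 by single bonds, and O4 holds the former H7. That gives us our list: C5-O7 forms, O4-H7 forms and O7-H7 breaks, all in the same step, while C5-O6 drops to a single bond. Does H7 leave O7 and arrive on O4 in one motion? How far has each bond come at the saddle point? Which partner gives up electrons?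

Let us go to the saddle point itself. The optimised structure has 2.02 Å for C5-O7 and 1.33 Å for O4-H7 and 1.14 Å for O7-H7 at the transition state, and it carries a single imaginary frequency of 772i cm-1. Looking at the motion of H7, O4-H7 makes up 58% of the stretching of the three forming and breaking bonds in the imaginary mode, and O7-H7 makes up 37% of the stretching of the three forming and breaking bonds in the imaginary mode.

To measure progress we need a convention: the bond orders are of Wiberg's kind, in the IAO basis and the charges are IAO charges, at B3LYP-D3(BJ)/def2-SVP. On our question about H7, along the path O4-H7 and O7-H7 change together, and along the path the bonds change in one stage. As for progress, on average the three forming and breaking bonds stand at 36% of their change in bond order at the transition state, and the structure has a synchronicity of 0.98 at the transition state. Bond by bond, at the transition state, C5-O7 and O7-H7 are about equally far along, and O4-H7 and O7-H7 are about equally far along at the transition state. The drawn double bond on C5 appears as C5-O6 with a bond order of 1.29 at the transition state. Where between the two ends does this structure lie? The transition state is early.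

Now the electrons. In the calculation, partner B has given up 0.03 e of charge at the transition state, and partner A has taken up 0.03 e of charge at the transition state. The frontier orbitals speak to the same question: the gap from the HOMO of partner A to the LUMO of partner B at B3LYP-D3(BJ)/def2-SVP, 7.3 eV, is larger than the gap from the HOMO of partner B to the LUMO of partner A at B3LYP-D3(BJ)/def2-SVP, 5.2 eV.

We can now return to the climb we asked about. The level is ωB97M-V/def2-TZVP//B3LYP-D3(BJ)/def2-SVP in the gas phase and the energies are given in electronic energy, unless something else is named; a barrier is counted from the complex of the two partners. The calculation gives a 9.1 kcal/mol barrier above the complex of the two partners, in electronic energy at ωB97M-V/def2-TZVP//B3LYP-D3(BJ)/def2-SVP in the gas phase. And where does the step end? The path closes with a reaction energy between the minima at the two ends of the path, in electronic energy at ωB97M-V/def2-TZVP//B3LYP-D3(BJ)/def2-SVP in the gas phase that comes to -30.1 kcal/mol.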